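`CO[C:4](C)=[C:1]=O.CCC[CH:5]=[O:6]>>CCC[C@@H:5]1[C@:4](C)(OC)[C:1](=O)[O:6]1`

`CO[C:4](C)=[C:1]=O.FC(F)[CH:5]=[O:6]>>CO[C@@:4]1(C)[C:1](=O)[O:6][C@H:5]1C(F)F`

The pair shown is made of two reactions of a single class: each time, from left to right as drawn, a [2+2] cycloaddition of a ketene with a carbonyl compound to a beta-lactone.

Same in both: the ketene on the left. Its C1 is doubly bonded to C4, and C4 carries a methoxy group and a methyl group. Beside it stands an aldehyde with C5 doubly bonded to O6: butanal in the propyl member, difluoroacetaldehyde in the difluoromethyl member. The right-hand side of each is a single molecule, a beta-lactone with a four-membered ring. Its ring atoms, in order, are C1, C4, C5 and O6. Two bonds are new on the right in both members: C4-C1 stays bonded, and the new ones are C4-C5 and C1-O6. No atom pair loses its bond outright; two double bonds go: C4-C1 drops to a single bond, and C5-O6 drops to a single bond. Note for later: the one changed group is the substituent on C5, propyl in the propyl member, difluoromethyl in the difluoromethyl member. On the left it sits on the aldehyde carbon C5, right on an atom whose bonds change. On the right it is still on C5, now a ring carbon bonded to C4 and O6. In the difluoromethyl member, the two fluorines stand on the carbon attached to C5.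

A difference of 1.0 kcal/mol or less is too close to call; above that, the lower reaction energy is the more negative or less positive one; the reaction energies compared are electronic ones, for the gas phase; the same structures, those optimised at B3LYP-D3(BJ)/def2-SVP, are used at both levels; a reaction energy is, for both members, the difference between the separate, relaxed molecules of the two sides, left-hand side subtracted from right-hand side.

At B3LYP/def2-SVP the propyl member shows a reaction energy of -36.3 kcal/mol, the difluoromethyl member one of -41.7 kcal/mol, so that the difluoromethyl member lies 5.4 kcal/mol lower.

At B3LYP-D3(BJ)/def2-SVP, -42.7 kcal/mol is computed as the reaction energy of the propyl member, -47.4 kcal/mol as that of the difluoromethyl member, so that the difluoromethyl member lies 4.7 kcal/mol lower.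

The difluoromethyl member's reaction energy less the propyl member's equals the energy of an exchange on paper, in which the difluoromethyl member's reaction runs forwards and the propyl member's backwards.

Between B3LYP/def2-SVP and B3LYP-D3(BJ)/def2-SVP the shifts in reaction energy are -6.4 kcal/mol for the propyl member, -5.7 kcal/mol for the difluoromethyl member; that takes the difference from -5.4 kcal/mol to -4.7 kcal/mol: a change of 0.7 kcal/mol.

The count for this class covers 461 pairs built from 357 reactions: a pair's difference changes by a median of 0.9 kcal/mol, against 5.4 kcal/mol for a reaction energy alone, both as sizes; in eight pairs out of ten the change is 1.5 kcal/mol or less; a lower member can be named at B3LYP/def2-SVP in 396 pairs: at B3LYP-D3(BJ)/def2-SVP the same member is lower in 379, the other in none, and the call is too close in 17; this pair was itself counted for the class.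

Looking ahead to the next pair of this class, carry the difference at B3LYP/def2-SVP over unchanged; eight times out of ten the difference at B3LYP-D3(BJ)/def2-SVP lies within 1.5 kcal/mol of that; of the 396 ranked pairs the ranking survives in 379; for a single reaction energy the median shift is 5.4 kcal/mol: at least twice a difference's 0.9 kcal/mol; agreement between the two settings is counted; the accuracy of either level is a separate matter.

For this pair the rule is off by 0.7 kcal/mol, a miss within the 1.5 kcal/mol that covers eight pairs in ten; at B3LYP/def2-SVP as at B3LYP-D3(BJ)/def2-SVP, the lower reaction energy belongs to the difluoromethyl member.

How often such an estimate holds was counted on some computed cases of the class; for further cases it may hold less often.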